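What could the forecaster see? It had the drawn structures and the bonds that change, and it had no computed number. The reaction as drawn is `C(CCN(C(=O)N(C)C)c1cc(cc(C)n1)C)C[N:6](C(C)C)C(C)C.c1(ccc(F)cc1)[CH2:9][Br:5]>>c1c(nc(C)cc1C)N(CCCC[N+:6]([CH2:9]c1ccc(cc1)F)(C(C)C)C(C)C)C(N(C)C)=O.[Br-:5]`. The drawing shows a displacement of halide from an alkyl halide by a tertiary amine. The substrate carries a tertiary nitrogen, N6, bearing two isopropyl groups and a four-carbon chain. In the fluorobenzyl bromide, C9 is the methylene carbon bonded to Br5 and to the ring with its para fluorine. N6-C9 forms and C9-Br5 breaks, and the product side shows a positively charged N6 beside bromide. Three quantities have to be known: the barrier and the two lengths at the saddle point.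

From these structures the forecaster reasoned that the benzylic position should help, since the ring would spread charge at C9. It thought that bromide would also favour a lower barrier as a good leaving group. Against this, the forecaster argued that the two isopropyl groups and the chain on N6 should raise the barrier. It expected C9-Br5 to be greatly stretched at the saddle point. It also expected N6-C9 to stay short of completion there, because the groups on N6 would prevent a closer approach.

What stands behind the numbers that answer this? Both geometries and energies rest on a neural network potential named OrbMol v2. As for the energies, the scale is gas-phase electronic energy, from the partners' complex, unless noted. How high does the barrier lie, then? This step carries a barrier of 27.1 kcal/mol. The blind forecast of 24.0 kcal/mol for the barrier was 3.1 kcal/mol too low. The path began from one starting conformer.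

The next thing to ask is how much bond N6 and C9 share at the saddle point. GFN2-xTB gave charges and Wiberg bond orders. Between these two atoms the computation returns a bond order of 0.35 for N6-C9 in the transition structure. And what are the distances? The optimised structures have N6-C9 at 1.53 Å at the end of the path and an N6-C9 distance of 2.03 Å in the transition structure. The forecast of 2.10 Å for N6-C9 ended up 0.07 Å too long.

The same two questions go to the bond that breaks. The saddle point shows a bond order of 0.45 for C9-Br5. The computed geometries have C9-Br5 measuring 1.97 Å in the path's first minimum and a C9-Br5 distance of 2.58 Å at the transition state. The guess of 2.55 Å for C9-Br5 was 0.03 Å too short. The potential was fitted to ωB97M-V with def2-TZVPD.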